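`CC(=O)/[CH:4]=[CH:3]/[CH:2]=[CH2:1].CC(=O)OC[CH:8]=[O:7]`

In the diene, C4 carries the acetyl group, and the other end of the four-carbon chain, C1, is a methylene end. The partner is an aldehyde: C8 carries the acetoxymethyl group, and O7 is the carbonyl oxygen joined to C8. The reaction as drawn is `CC(=O)/[CH:4]=[CH:3]/[CH:2]=[CH2:1].CC(=O)OC[CH:8]=[O:7]>>CC(=O)OC[C@@H:8]1[CH2:1][CH:2]=[CH:3][C@@H:4](C(C)=O)[O:7]1`.

Two bonds form: C1-C8 forms and C4-O7 forms. C2-C3 rises to a double bond, C1-C2 drops to a single bond, C3-C4 drops to a single bond, and C8-O7 drops to a single bond. The drawn product has a six-membered ring of C1, C2, C3, C4, O7 and C8. As drawn, from left to right, this step is a hetero-Diels-Alder reaction of a diene with a heterodienophile.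

The saddle point and the minima on both sides were optimised at B3LYP-D3(BJ)/def2-SVP, and every other level in this discussion is a single point on those geometries. The shape of the saddle point is exo, with the carbonyl of the acetyl group on C4 turned s-trans to the C3-C4 double bond. What is under discussion is this one saddle point and no other. What barrier does each level give for it? And how far does each number lie from the one at the geometry's own level?

Unless something else is named, barriers are counted from the separated molecules and given in electronic energy, in the gas phase, at B3LYP-D3(BJ)/def2-SVP. The reference number is a 17.9 kcal/mol barrier at B3LYP-D3(BJ)/def2-SVP in the gas phase, in electronic energy, above the separated molecules. One single point yields a 27.9 kcal/mol barrier at B3LYP/6-31G(d)//B3LYP-D3(BJ)/def2-SVP in the gas phase, in electronic energy, above the separated molecules. A further single point yields a 21.0 kcal/mol barrier at M06-2X/6-31G(d)//B3LYP-D3(BJ)/def2-SVP in the gas phase, in electronic energy, above the separated molecules. The third single point gives a 24.9 kcal/mol barrier at ωB97M-V/def2-TZVP//B3LYP-D3(BJ)/def2-SVP in the gas phase, in electronic energy, above the separated molecules.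

Now the reaction energies, in the same order of levels. The calculation places the step at a reaction energy of -26.1 kcal/mol at B3LYP-D3(BJ)/def2-SVP in the gas phase, in electronic energy, between the separate, relaxed molecules of the two sides. Next comes a reaction energy of -16.6 kcal/mol at B3LYP/6-31G(d)//B3LYP-D3(BJ)/def2-SVP in the gas phase, in electronic energy, between the separate, relaxed molecules of the two sides. The following entry is a reaction energy of -32.2 kcal/mol at M06-2X/6-31G(d)//B3LYP-D3(BJ)/def2-SVP in the gas phase, in electronic energy, between the separate, relaxed molecules of the two sides. The third single point yields a reaction energy of -26.7 kcal/mol at ωB97M-V/def2-TZVP//B3LYP-D3(BJ)/def2-SVP in the gas phase, in electronic energy, between the separate, relaxed molecules of the two sides.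

Each barrier can now be set against the one at the geometry's own level. Taking the levels in the same order, from B3LYP-D3(BJ)/def2-SVP to B3LYP/6-31G(d)//B3LYP-D3(BJ)/def2-SVP the barrier, counted from the separated molecules, rises by 10.0 kcal/mol; both barriers are in electronic energy in the gas phase. Next, from B3LYP-D3(BJ)/def2-SVP to M06-2X/6-31G(d)//B3LYP-D3(BJ)/def2-SVP the barrier, counted from the separated molecules, rises by 3.1 kcal/mol; both barriers are in electronic energy in the gas phase. Finally, from B3LYP-D3(BJ)/def2-SVP to ωB97M-V/def2-TZVP//B3LYP-D3(BJ)/def2-SVP the barrier, counted from the separated molecules, rises by 7.0 kcal/mol; both barriers are in electronic energy in the gas phase.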